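`C[N+:5](=[CH2:1])[N-:6]C(=O)C(F)(F)F.FC(F)(F)OC[C:4]#[CH:8]>>C[N:5]1[CH2:1][C:4](COC(F)(F)F)=[CH:8][N:6]1C(=O)C(F)(F)F`

`C[N+:5](=[CH2:1])[N-:6]C(=O)C(F)(F)F.CCOC[C:4]#[CH:8]>>CCOC[C:4]1=[CH:8][N:6](C(=O)C(F)(F)F)[N:5](C)[CH2:1]1`

Taken from left to right as drawn, each of the two reactions is a 1,3-dipolar cycloaddition of an azomethine imine to an alkyne.

The single change between the two structures lies in the alkyne: the trifluoromethoxy member carries a trifluoromethoxy group where the ethoxy member carries an ethoxy group. The left-hand side of each member holds two molecules. One of them, the azomethine imine, is common to both members: the methylene carbon C1 is double-bonded to N5, which bears a methyl group and a formal positive charge, and N5 is bonded to N6, which bears a trifluoroacetyl group and a formal negative charge. The other molecule is a terminal alkyne, with C8 as its hydrogen-bearing end and C4 as its inner carbon; C4 carries a methylene group, and the changed group is bonded to that methylene through its oxygen. The right-hand side of each member is one neutral molecule with a five-membered ring of two nitrogens and three carbons. Two new bonds stand there, C1-C4 and N6-C8. C1-N5 drops to a single bond, C4-C8 is a double bond in place of a triple bond, and both formal charges are gone. The changed group stands outside the ring: on either side, one methylene carbon lies between its oxygen and C4, so it is bonded to no atom whose bonds change.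

Reactants and products keep the structures optimised at B3LYP-D3(BJ)/def2-SVP, where their harmonic frequencies are computed as well; lower means more negative or less positive, and a lower member is named only where the two differ by more than 1.0 kcal/mol; neither the level nor the medium changes: each number is a reaction energy at B3LYP-D3(BJ)/def2-SVP in the gas phase; right-hand side less left-hand side, taken between the separate, relaxed molecules of the two sides: that is either member's reaction energy; in the zero-point-corrected energy each molecule's electronic energy is raised by the zero-point energy of its harmonic vibrations. The trifluoromethoxy member has a reaction energy of -64.8 kcal/mol in electronic energy, the ethoxy member one of -62.2 kcal/mol; the two differ by 2.6 kcal/mol, with the trifluoromethoxy member the lower. In the zero-point-corrected energy, -60.5 kcal/mol is computed as the reaction energy of the trifluoromethoxy member, -57.8 kcal/mol as that of the ethoxy member: a difference of 2.7 kcal/mol, and the trifluoromethoxy member lies lower. Subtracting the trifluoromethoxy member's reaction energy from the ethoxy member's gives the energy of a formal exchange: the ethoxy member's reaction forwards, the trifluoromethoxy member's backwards. As the kind of energy changes, the trifluoromethoxy member's reaction energy shifts by +4.3 kcal/mol, the ethoxy member's by +4.4 kcal/mol; the difference reads +2.6 kcal/mol in electronic energy and +2.7 kcal/mol in the zero-point-corrected energy and so changes by 0.1 kcal/mol. In this class, where 263 pairs of 257 reactions are counted, the median sizes are 4.4 kcal/mol for the shift of a reaction energy and 0.1 kcal/mol for the change of a difference; in eight pairs out of ten the change stays at 0.3 kcal/mol or less; of 197 pairs with a lower member in electronic energy, that member is still the lower in the zero-point-corrected energy in 194, the other one in none, and the call is too close in 3; this pair is one of the pairs counted for the class. Looking ahead to the next pair of this class, the difference in the zero-point-corrected energy can be put equal to the one in electronic energy, a rule that is off by 0.3 kcal/mol or less eight times out of ten; in 194 of the 197 ranked pairs the lower member stays the same; single reaction energies are shifted at least twice as much, 4.4 kcal/mol against 0.1 kcal/mol in the median; the counts compare one setting with the other and give no verdict on the harmonic treatment. This pair: a change of 0.1 kcal/mol in the difference, within the 0.3 kcal/mol that covers eight pairs in ten; and the trifluoromethoxy member keeps the lower reaction energy from electronic energy to the zero-point-corrected energy.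

How often such an estimate holds was counted on some computed cases of the class; for further cases it may hold less often.

On the same geometries the more reliable ωB97M-V/def2-TZVP gives electronic reaction energies of -61.6 kcal/mol for the trifluoromethoxy member and -59.2 kcal/mol for the ethoxy member.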